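Which bonds have to be made and broken, and between which labelled atoms, in `COC(=O)[C:1](/[CH:9]=[N:3]/c1cccnc1)=[N+:8]=[N-:7]>>COC(=O)[c:1]1[cH:9][n:3](-c2cccnc2)[n:7][n:8]1`? As drawn, from left to right, this step is a ring closure of an alpha-diazoimine to a 1,2,3-triazole.

What does the reactant offer? It is an open chain with C1 at its centre. C1 carries three things: the methyl ester group through its carbonyl carbon, the diazo unit through N8, and C9. The diazo unit runs from C1 through N8 to N7, with a formal positive charge on N8 and a formal negative charge on N7. C9 bears one hydrogen and a double bond to N3. N3 bears a pyridine ring, attached at a carbon meta to that ring's own nitrogen.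

Which atoms meet? N3 and N7 are the two ends of the chain N3, C9, C1, N8, N7, and the reactant has no bond between them. N3-N7 forms, and it is the one new bond of the step. No bond breaks as drawn; the other changes are changes of order along the same chain.

What happens to the bonds of the chain? C9-C1, a single bond in the reactant, gains double-bond character. N3-C9, a double bond in the reactant, drops to a single bond, and so does C1-N8. N8-N7 is a bond of the diazo unit in the reactant and a ring bond in the product.

What is new in the product? It has a five-membered ring of C1, C9, N3, N7 and N8, and its drawing carries no formal charges. C1 now bears the ester group as its one substituent, C9 its hydrogen, and N3 the pyridine ring, while N7 and N8 bear nothing outside the ring.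

The geometries come from B3LYP-D3(BJ)/def2-SVP; the barriers, electronic energies in the gas phase, count from the reactant at its lowest located minimum. 7.4 kcal/mol at B3LYP-D3(BJ)/def2-SVP, 8.4 kcal/mol at B3LYP-D3(BJ)/def2-TZVP: this step's barrier moves by +1.0 kcal/mol between the two. Eight of ten of the 71 steps of its class computed alike show a move between +0.5 kcal/mol and +1.3 kcal/mol, with a median of +1.0 kcal/mol: this step lies inside that span. A next step of this class computed alike: its barrier at B3LYP-D3(BJ)/def2-SVP plus the class's median, give or take 0.5 kcal/mol, is what to expect at B3LYP-D3(BJ)/def2-TZVP: it held in eight of ten or more of these steps. For this step too the sum came within the allowance: 8.4 kcal/mol, 0.0 kcal/mol from its barrier at B3LYP-D3(BJ)/def2-TZVP; taken as it is, the barrier at B3LYP-D3(BJ)/def2-SVP misses that at B3LYP-D3(BJ)/def2-TZVP by 1.0 kcal/mol; this step is itself among the 71 steps counted.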